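`[CH:9]#[N+:4][CH2-:5].FC[C:6]#[CH:7]>>FC[C:6]1=[CH:7][CH2:5][N:4]=[CH:9]1`

`[CH:9]#[N+:4][CH2-:5].c1ccc(CC[C:6]#[CH:7])cc1>>c1ccc(CC[C:6]2=[CH:7][CH2:5][N:4]=[CH:9]2)cc1`

Each of the two reactions drawn here, read from left to right, is a 1,3-dipolar cycloaddition of a nitrile ylide to an alkyne.

The single change between the two structures lies in the alkyne. In both members a methylene carbon is bonded to C6, the inner carbon of a terminal alkyne. In the fluoro member that methylene bears a fluorine atom; in the benzyl member it bears a benzyl group, whose own methylene links it to a phenyl ring. The changed group sits next to C6, an atom that gains a bond. The other molecule is the same nitrile ylide in both reactions: C9 carries one hydrogen and is triply bonded to N4, which has the formal positive charge, and N4 is singly bonded to C5, a methylene carbon with the formal negative charge. In both reactions C9-C6 forms and C5-C7 forms. C6-C7, a triple bond in the alkyne, is a double bond in the product, and the carbon-nitrogen triple bond of the ylide is drawn double there. Every atom linked in the reactants stays linked in the product, with nothing drawn as breaking. Each product is a five-membered ring that holds one nitrogen atom. Its atoms run C6, C7, C5, N4 and C9, and the substituted methylene stays on C6.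

The two barriers have the same kind of zero: the separated molecules; the level B3LYP-D3(BJ)/def2-SVP and the gas phase apply to every barrier here; no lower barrier is named where the two lie within 1.0 kcal/mol; both kinds of energy are computed on one set of geometries, optimised at B3LYP-D3(BJ)/def2-SVP, with the harmonic frequencies from there; a free energy here means 298.15 K and an ideal gas at 1 atm for every molecule; the free energy, unlike the electronic energy, counts that two separate molecules give up free motion to reach one saddle point.

In electronic energy the barrier is 3.2 kcal/mol for the fluoro member and 5.4 kcal/mol for the benzyl member, a gap of 2.2 kcal/mol with the fluoro member as the lower.

In free energy the calculation gives 15.8 kcal/mol for the fluoro member and 18.8 kcal/mol for the benzyl member; the fluoro member's is the lower by 3.0 kcal/mol.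

The barriers move by +12.6 kcal/mol for the fluoro member and by +13.4 kcal/mol for the benzyl member between electronic energy and free energy; the gap between the two, counted as the benzyl member's barrier less the fluoro member's, changes from +2.2 kcal/mol to +3.0 kcal/mol, by 0.8 kcal/mol.

Taking the counted pairs of the class together, 164 pairs of 191 reactions, a gap moves by 0.5 kcal/mol in the median where a barrier moves by 12.4 kcal/mol (sizes alone), and by 1.1 kcal/mol or less in eight pairs of ten; counted over the 113 pairs whose gap is called in electronic energy: the same order in free energy in 100, the other order in 1, too close to call in 12; the count takes in this pair too.

When a further pair of the class is taken up, the gap in free energy is usually found within 1.1 kcal/mol of the gap in electronic energy; against a gap's 0.5 kcal/mol, a barrier's own median move is 12.4 kcal/mol: twice as much or more; these numbers are on the change of the kind of energy alone, not on how true the harmonic treatment is.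

This pair's gap moves by 0.8 kcal/mol, within the allowance of 1.1 kcal/mol; the fluoro member has the lower barrier in electronic energy and in free energy alike: the order holds.

How often such an estimate holds was counted on some computed cases of the class; for further cases it may hold less often.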